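`Oc1ccc([C:4](/[CH:6]=[CH:7]\[CH:5]=[CH2:8])=[CH2:2])cc1`

A para-hydroxyphenyl ring sits on C4, with its hydroxyl group opposite the link to C4: `Oc1ccc([C:4](/[CH:6]=[CH:7]\[CH:5]=[CH2:8])=[CH2:2])cc1>>Oc1ccc([C:4]2=[CH:6][CH:7]=[CH:5][CH2:8][CH2:2]2)cc1`. The step drawn here, read from left to right, is a 6 pi electrocyclic ring closure. The reactant holds an open chain of six carbons, running C2, C4, C6, C7, C5, C8, with three double bonds: C4-C2, C7-C6 and C8-C5. C2 and C8 are the two ends of the chain, each a methylene end with two hydrogens and nothing else on it. C6, C7 and C5 each bear one hydrogen. C4 is the one chain atom that carries no hydrogen: its third bond goes to the aryl ring. The central double bond, C7-C6, is drawn cis: C4 on C6 and C5 on C7 stand on the same side of it.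

One bond forms: C8-C2 joins the two methylene ends, so the chain closes on itself. No bond breaks outright. The other five changes are changes of bond order along the chain, and each of them shows in the drawing. C4-C2, C7-C6 and C8-C5 each drop to a single bond. C6-C4 and C5-C7 each rise to a double bond. The bonds of the aryl ring and its hydroxyl group stand outside these changes.

The product `Oc1ccc([C:4]2=[CH:6][CH:7]=[CH:5][CH2:8][CH2:2]2)cc1` has a new six-membered carbon ring, a cyclohexadiene. C2 and C8 are now ring methylene groups bonded to each other, and C4 is a ring atom that bears the aryl ring and a double bond to C6.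

On geometries from B3LYP-D3(BJ)/def2-SVP throughout: electronic energies in the gas phase, with barriers from the reactant at its lowest located minimum. From M06-2X/def2-TZVP to ωB97M-V/def2-TZVP this step's barrier goes from 26.8 kcal/mol to 27.0 kcal/mol: by +0.2 kcal/mol. For that change the class's median is -0.4 kcal/mol over 171 steps computed alike; eight of ten lie between -1.0 kcal/mol and +0.2 kcal/mol; this step lies at the upper edge of that span. The class's median move, -0.4 kcal/mol, is small: what counts on a next step of this class computed alike is the allowance: the barrier at M06-2X/def2-TZVP with the median added came within 0.6 kcal/mol of the barrier at ωB97M-V/def2-TZVP in eight of ten or more of these steps. Tried on this step: 26.4 kcal/mol expected, 27.0 kcal/mol found at ωB97M-V/def2-TZVP: off by 0.6 kcal/mol, inside the allowance.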